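What sits on the reacting atoms in `FC(F)(F)[C@@H:5]([CH:2]=[CH2:7])[C@@H:6](C(F)(F)F)[CH:8]=[CH2:9]>>FC(F)(F)/[CH:5]=[CH:2]\[CH2:7][CH2:9]/[CH:8]=[CH:6]\C(F)(F)F`? C5 and C6 are joined to each other, and each carries one trifluoromethyl group. C5 also bears C2, which is double-bonded to the methylene end C7. C6 bears C8, which is double-bonded to the methylene end C9.

Which bonds change? C5-C6 breaks and C7-C9 forms. C2-C5 rises to a double bond and C6-C8 rises to a double bond; C7-C2 drops to a single bond and C8-C9 drops to a single bond. The step drawn here, read from left to right, is a Cope rearrangement. The reacting atoms form a ring of six atoms at the transition state, in a chair.

What barrier should such a step have, judging from the structures? The forecaster reasoned that withdrawing groups on C5 and C6 would weaken the breaking bond. The forecaster inferred from the cis double bonds of the product that both trifluoromethyl groups would stand axial in the chair. The forecaster judged that this would cost energy. The forecaster thought the reactant would be somewhat destabilised by its two gauche groups. The forecaster concluded that the barrier should lie below that of the unsubstituted parent.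

And the energy of the reaction? The forecaster reasoned that two internal double bonds should be stabilising against two terminal ones. Parting the two trifluoromethyl groups on neighbouring saturated carbons should help too. A trifluoromethyl group on a trigonal carbon next to the chain might cost something back. The forecaster concluded that the reaction should release energy on balance.

How high is the barrier? The setting, unless another is named: electronic energy, ωB97M-V/def2-TZVP//B3LYP-D3(BJ)/def2-SVP, the gas phase, with a barrier measured from the reactant at its lowest located minimum. The calculation finds a barrier of 38.2 kcal/mol in electronic energy above the reactant at its lowest located minimum at ωB97M-V/def2-TZVP//B3LYP-D3(BJ)/def2-SVP in the gas phase. For the climb to the saddle point, the blind forecast of 31.0 kcal/mol for the barrier in electronic energy above the reactant at its lowest located minimum at ωB97M-V/def2-TZVP//B3LYP-D3(BJ)/def2-SVP in the gas phase proved 7.2 kcal/mol too low.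

From where is that climb counted? The path itself begins at a minimum of its own, and from there the count gives a barrier of 34.9 kcal/mol in electronic energy above the minimum at the reactant end of the path at ωB97M-V/def2-TZVP//B3LYP-D3(BJ)/def2-SVP in the gas phase.

What does the level of theory do to the number? One set of structures, the saddle point and the minima on both sides as optimised at B3LYP-D3(BJ)/def2-SVP, gives a barrier in electronic energy above the reactant at its lowest located minimum in the gas phase of 30.7 kcal/mol at B3LYP-D3(BJ)/def2-SVP, 29.6 kcal/mol at B3LYP-D3(BJ)/6-31G(d), 34.2 kcal/mol at M06-2X/6-31G(d), 36.1 kcal/mol at M06-2X/def2-TZVP and 38.2 kcal/mol at ωB97M-V/def2-TZVP. Each of these can be set beside the level of the geometry itself. Keeping the functional and changing the basis set, from B3LYP-D3(BJ)/def2-SVP to B3LYP-D3(BJ)/6-31G(d)//B3LYP-D3(BJ)/def2-SVP the barrier, counted from the reactant at its lowest located minimum, falls by 1.1 kcal/mol; both barriers are in electronic energy in the gas phase. Changing both, from B3LYP-D3(BJ)/def2-SVP to M06-2X/6-31G(d)//B3LYP-D3(BJ)/def2-SVP the barrier, counted from the reactant at its lowest located minimum, rises by 3.5 kcal/mol; both barriers are in electronic energy in the gas phase. Changing both again, from B3LYP-D3(BJ)/def2-SVP to M06-2X/def2-TZVP//B3LYP-D3(BJ)/def2-SVP the barrier, counted from the reactant at its lowest located minimum, rises by 5.4 kcal/mol; both barriers are in electronic energy in the gas phase.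

Does a surrounding continuum move the barrier? Going from the gas phase to a conductor-like polarizable continuum model of acetonitrile at B3LYP-D3(BJ)/def2-SVP, in electronic energy, moves the barrier, counted from the reactant at its lowest located minimum, by 0.6 kcal/mol: the two values count as about the same, and going from the gas phase to the SMD (solvation model based on density) continuum model of acetonitrile at B3LYP-D3(BJ)/def2-SVP, in electronic energy, moves the barrier, counted from the reactant at its lowest located minimum, by 0.1 kcal/mol: the two values count as about the same. Going from the gas phase to a conductor-like polarizable continuum model of toluene at B3LYP-D3(BJ)/def2-SVP, in electronic energy, moves the barrier, counted from the reactant at its lowest located minimum, by 0.3 kcal/mol: the two values count as about the same, and going from the gas phase to the SMD (solvation model based on density) continuum model of toluene at B3LYP-D3(BJ)/def2-SVP, in electronic energy, moves the barrier, counted from the reactant at its lowest located minimum, by 0.4 kcal/mol: the two values count as about the same.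

Where does the step lead? The path ends with a reaction energy that comes to -1.3 kcal/mol in electronic energy between the minima at the two ends of the path at ωB97M-V/def2-TZVP//B3LYP-D3(BJ)/def2-SVP in the gas phase. The geometry's level gives a reaction energy that comes to -1.7 kcal/mol in electronic energy between the minima at the two ends of the path at B3LYP-D3(BJ)/def2-SVP in the gas phase. The calculation also gives a reaction energy that comes to 2.0 kcal/mol in electronic energy between the reactant and the product, each at its lowest located minimum at ωB97M-V/def2-TZVP//B3LYP-D3(BJ)/def2-SVP in the gas phase. The blind forecast of -4.0 kcal/mol for the reaction energy in electronic energy between the reactant and the product, each at its lowest located minimum at ωB97M-V/def2-TZVP//B3LYP-D3(BJ)/def2-SVP in the gas phase proved 6.0 kcal/mol too low.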